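How close can anyone get to this step from the structures alone: `CC[N:3]=[N+:8]=[N-:5].COC(=O)CC[C:4]#[CH:7]>>CC[n:3]1[n:8][n:5][cH:7][c:4]1CCC(=O)OC`?

Begin with what the forecaster could see, and what not. The forecaster could see the two structures and the bonds that change; it could see no number from the calculation. You can stand where it stood, so let us read the drawing together. As drawn, from left to right, this step is a 1,3-dipolar cycloaddition of an azide to an alkyne. Partner A is `CC[N:3]=[N+:8]=[N-:5]`, which bears N3, N5 and N8, and partner B is `[CH:7]#[C:4]CCC(=O)OC`, which bears C4 and C7. N3 carries the ethyl group, and N8 stands between N3 and N5. C7 is the terminal carbon with its hydrogen, and C4 carries the chain that ends in the ester group. Two bonds form, N3-C4 and N5-C7. The product holds a ring of five atoms.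

Now follow the reasoning from there. The forecaster reasoned that neither partner was strongly activated. It thought the ester group would be too remote to exert much influence on C4 or C7. The alkyne would have to bend and the azide would have to lose its linearity before the orbitals could overlap well. Bringing two molecules into one ordered transition state should also cost entropy. The forecaster inferred a figure for the free energy barrier from these costs.

The two new bonds came next. The forecaster judged that C7 would be the more nucleophilic end of the alkyne and N5 the more reactive end of the azide. It expected N5-C7 to be the shorter bond at the saddle point and N3-C4 the longer one. The forecaster reasoned that the step would be strongly exergonic. The transition state should therefore lie early along the path.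

Now open the calculation, and take the two new bonds one at a time. The optimised saddle point has an N5-C7 distance of 2.13 Å at the transition state. The forecast of 2.15 Å for N5-C7 came out 0.02 Å too long, which counts as a hit. The other new bond comes in with an N3-C4 distance of 2.22 Å. The forecast of 2.30 Å for N3-C4 came out 0.08 Å too long, which counts as a hit. For comparison, the finished ring has an N5-C7 distance of 1.36 Å at the product end of the path and an N3-C4 distance of 1.37 Å.

How far have these two bonds come at the saddle point? The charges are IAO charges and the bond orders are of Wiberg's kind, in the IAO basis, at B3LYP-D3(BJ)/def2-SVP. The structure there has a bond order of 0.33 for N5-C7 at the transition state and a bond order of 0.26 for N3-C4. N3-C4 stands at 21% of its change in bond order, and N5-C7 stands at 24% of its change in bond order. The two forming bonds have made 22% of their change in bond order on average. N5-C7 and N3-C4 are about equally far along at the transition state. Along the path the bonds change in one stage. The blind forecast that the transition state would be early holds: the saddle point is early.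

A word on the traffic between the molecules before we come to energies. On the orbital side, the gap from the HOMO of partner B to the LUMO of partner A at B3LYP-D3(BJ)/def2-SVP, 6.7 eV, is smaller than the gap from the HOMO of partner A to the LUMO of partner B at B3LYP-D3(BJ)/def2-SVP, 7.1 eV. As for the charge, partner B has given up 0.03 e of charge at the transition state, and partner A has taken up 0.03 e of charge at the transition state.

That leaves the height of the climb. Energies are given in free energy (low modes after Grimme, 1 atm) at ωB97M-V/def2-TZVP//B3LYP-D3(BJ)/def2-SVP in the gas phase and a barrier is counted from the separated molecules, unless something else is named. To see what the saddle point costs, split it into the two distorted partners and the contact between them: the 19.5 kcal/mol of electronic energy to distort partner A, the 9.3 kcal/mol of electronic energy to distort partner B and the electronic interaction energy of -16.2 kcal/mol between them add up to the barrier of 12.6 kcal/mol in electronic energy above the separated molecules at B3LYP-D3(BJ)/def2-SVP in the gas phase. Turning to free energy, the barrier in free energy (low modes after Grimme, 1 atm) above the separated molecules in the gas phase, always with the saddle point and the minima on both sides as optimised at B3LYP-D3(BJ)/def2-SVP, comes to 27.1 kcal/mol at B3LYP-D3(BJ)/def2-SVP, 26.1 kcal/mol at B3LYP-D3(BJ)/6-31G(d), 33.8 kcal/mol at M06-2X/6-311+G(d,p), 31.0 kcal/mol at PBE0-D3(BJ)/def2-TZVP and 33.7 kcal/mol at ωB97M-V/def2-TZVP. The blind forecast of 37.0 kcal/mol for the barrier in free energy (low modes after Grimme, 1 atm) above the separated molecules at ωB97M-V/def2-TZVP//B3LYP-D3(BJ)/def2-SVP in the gas phase came out 3.3 kcal/mol too high.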